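`Br[C:7]#[N+:3][O-:6].C/[CH:4]=[N:2]/C>>C[C@@H:4]1[O:6][N:3]=[C:7](Br)[N:2]1C`

`[CH:7]#[N+:3][O-:6].C/[CH:4]=[N:2]/C>>C[C@@H:4]1[O:6][N:3]=[CH:7][N:2]1C`

As drawn, from left to right, either reaction is a 1,3-dipolar cycloaddition of a nitrile oxide to an imine.

Same in both: the imine, with C4 double-bonded to N2, a methyl group on each of those two atoms and one hydrogen on C4. Also same in both: the nitrile oxide's chain of C7, N3 and O6, with C7 triple-bonded to N3, a formal plus on N3 and a formal minus on O6. Two bonds form, C7-N2 and O6-C4, and these close the ring. No drawn bond breaks outright. C7-N3 drops to a double bond, and N2-C4 drops to a single bond. The one change between members is the group on C7: a bromine atom in the bromo member, a hydrogen atom in the hydrogen member. That group sits directly on a reacting atom: C7 is one end of a new bond. Each product is a five-membered ring of O6, N3, C7, N2 and C4, with C7 double-bonded to N3 and the group still on C7.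

For either member a barrier is the height above the separated molecules; no structure is optimised anew for the other kind of energy: geometries and harmonic frequencies are those of B3LYP-D3(BJ)/def2-SVP; which barrier is the lower is said only for gaps over 1.0 kcal/mol; the level B3LYP-D3(BJ)/def2-SVP and the gas phase apply to every barrier here; the free energies are for 298.15 K, each molecule taken as an ideal gas at 1 atm; at the saddle point the two molecules move as one: of two molecules' translation and rotation only one molecule's is left, and the free energy counts that loss where the electronic energy does not.

The bromo member comes to a barrier of 4.6 kcal/mol in electronic energy, the hydrogen member to one of 9.1 kcal/mol; the bromo member's is the lower by 4.5 kcal/mol.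

In free energy the barrier is 16.3 kcal/mol for the bromo member and 20.2 kcal/mol for the hydrogen member: the two lie 3.9 kcal/mol apart, and the bromo member has the lower barrier.

Between electronic energy and free energy the two barriers move by +11.7 kcal/mol (the bromo member) and +11.1 kcal/mol (the hydrogen member); the hydrogen member's barrier less the bromo member's makes a gap of +4.5 kcal/mol before the change and of +3.9 kcal/mol after, a move of 0.6 kcal/mol.

Among 70 counted pairs that 61 reactions of the class form, a gap moves by 0.8 kcal/mol in the median where a barrier moves by 13.1 kcal/mol (sizes alone), and by 1.5 kcal/mol or less in eight pairs of ten; of the 59 pairs with a called gap in electronic energy the order is the same in free energy for 46, the other way round for none and too close to call for 13; this pair is one of those counted.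

As for a further pair of this class, the gap in electronic energy stands for the gap in free energy, give or take 1.5 kcal/mol in eight cases of ten; against a gap's 0.8 kcal/mol, a barrier's own median move is 13.1 kcal/mol: twice as much or more; the 1.5 kcal/mol comes from the spread of the gaps' moves and says nothing of the error of the harmonic treatment.

The gap of this pair moves by 0.6 kcal/mol, which lies within the 1.5 kcal/mol that covers eight cases of ten; the bromo member has the lower barrier in electronic energy and in free energy alike: the order holds.

How often such an estimate holds was counted on some computed cases of the class; for further cases it may hold less often.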